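`C[C:9](/[C:5](N)=[CH:8]\O)=[C:3](/C)N`

The bond to be made is C3-C8, and the bonds that change order are C5-C8, C5-C9 and C9-C3, in `C[C:9](/[C:5](N)=[CH:8]\O)=[C:3](/C)N>>C[C:9]1=[C:5](N)[CH:8](O)[C:3]1(C)N`. In this step a carbon-carbon bond forms, a carbon-carbon single bond becomes a double bond and two carbon-carbon double bonds become single bonds; the steps of its class, steps that start from one molecule, taken from a public data set and computed anew, all share this pattern of bonds between the same elements. In the steps of one class the same bonds change and the same ones share an atom; the members have at most 10 non-hydrogen atoms. The reactant is an open-chain diene of four chain carbons in the sequence C8, C5, C9, C3, with the double bonds C5-C8 and C9-C3 linked through the single bond C5-C9. C8 and C3 are its two ends. C8 bears a hydroxyl group and one hydrogen; C3 bears a methyl group and an amino group. The inner atoms carry one substituent each: an amino group on C5 and a methyl group on C9. No ring is present in the reactant, and no atom carries a formal charge. C3-C8 forms between the two ends of the chain. C5-C8 drops to a single bond, C9-C3 drops to a single bond, and C5-C9 rises to a double bond. The product is a cyclobutene whose new ring holds the four carbons C3, C5, C8 and C9, with C5-C9 as its one double bond. C3 is now a saturated ring carbon bearing the methyl and amino groups, and C8 a saturated ring carbon bearing the hydroxyl group and one hydrogen. Counted from the minimum at the reactant end of the path: electronic energies, gas phase, geometries from B3LYP-D3(BJ)/def2-SVP throughout. The barrier of this step: 44.0 kcal/mol at M06-2X/def2-TZVP; 42.4 kcal/mol at ωB97M-V/def2-TZVP; the move, -1.6 kcal/mol. For that change the class's median is -1.5 kcal/mol over 388 steps computed alike; eight of ten lie between -1.9 kcal/mol and -1.1 kcal/mol; this step lies inside that span. For a next step of this class computed alike, add the class's median to its barrier at M06-2X/def2-TZVP and allow 0.4 kcal/mol either way for the barrier at ωB97M-V/def2-TZVP: eight of ten or more of the counted steps lay inside. If nothing is added, this step's barrier at M06-2X/def2-TZVP is 1.6 kcal/mol off the one at ωB97M-V/def2-TZVP; adding the median gives 42.5 kcal/mol and leaves 0.1 kcal/mol: within the allowance. This step is itself among the 388 steps counted.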